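I start with what hangs on the reacting atoms, read straight off the drawing: `CC(=O)O[CH:6]=[CH2:10].N#Cc1cccc([C:7](=[O:1])[O:5][OH:3])c1>>CC(=O)O[C@H:6]1[CH2:10][O:3]1.N#Cc1cccc([C:7]([OH:1])=[O:5])c1`. As drawn, from left to right, this step is an epoxidation of an alkene by a peracid (the Prilezhaev reaction).

The alkene partner is vinyl acetate. C6 carries one hydrogen and the single-bonded oxygen of the acetate ester, and C10 is the methylene end of the double bond. The oxidant is a peracid built on a benzene ring, with a cyano group meta to the peracid group. The ring holds C7, which has a double bond to O1 and a single bond to O5. O5 is joined to O3, and O3 carries H3 at the end of that chain.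

The product side also has two molecules. One is an epoxide, a three-membered ring of C6, C10 and O3, with the acetate ester on C6, and C6 is drawn as a stereocentre with one defined configuration. The other is the cyano-substituted benzoic acid, with C7 as its acid carbon.

Between the two sides, C10-O3 and C6-O3 form and close the ring, and H3-O1 forms. O3-O5 breaks, and O3-H3 breaks. O3 passes from O5 to the two alkene carbons, and H3 passes from O3 to O1. C10-C6 drops to a single bond. At the acid carbon, O5-C7 rises to a double bond and C7-O1 drops to a single bond.

Electronic energies in the gas phase are used throughout; a reaction energy is the difference between the separate, relaxed molecules of the two sides; the geometries come from B3LYP-D3(BJ)/def2-SVP and stay the same at both levels. The reaction energy of this step is -49.4 kcal/mol at B3LYP-D3(BJ)/def2-SVP, -47.1 kcal/mol at B3LYP-D3(BJ)/def2-TZVP: the reaction energy shifts by +2.3 kcal/mol. Within the class, over 503 counted steps, the same change of level shifts the reaction energy by +2.8 kcal/mol in the median, by +2.3 kcal/mol to +3.4 kcal/mol in eight of ten; this step is among those counted and lies at the lower end of that span. For a further step in this class, add 2.8 kcal/mol to its reaction energy at B3LYP-D3(BJ)/def2-SVP to estimate the one at B3LYP-D3(BJ)/def2-TZVP; the margin is 0.6 kcal/mol, that span's farthest reach from its median; it is the shift's spread that the margin measures: how near either level comes to the true value is another matter. This step by the rule: -49.4 kcal/mol plus 2.8 kcal/mol comes to -46.6 kcal/mol, against -47.1 kcal/mol at B3LYP-D3(BJ)/def2-TZVP; the difference, 0.5 kcal/mol, is inside the margin.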